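A benzene ring and a five-membered imidazole ring form the core of compound P, `c1c(c2c(cc1)cccc2)NCC[n:8]1cn[cH:3][c:4]1-[c:1]1[c:5](ccc([c:6]1F)O)[F:2]`, and the single bond C1-C4 joins them. The benzene ring also carries a hydroxy group on the carbon next to C6, and the imidazole ring holds its second nitrogen between C3 and a ring carbon that bears one hydrogen. From N8 a two-carbon chain leads to an amine nitrogen, which is attached to a naphthalene unit. The neural network potential OrbMol v2 supplied both geometries and energies. Compound Q, `[c:12]1([F:14])ccc([c:10]([F:17])[c:9]1-[c:18]1[n:11](c(c(n[c:15]1[Cl:13])-n1cccn1)=O)[CH2:16]C(C)C)F`, pairs a six-membered pyrazinone ring with a benzene ring through the single bond C18-C9. Its pyrazinone ring holds a carbonyl group beside N11, and the next carbon carries a pyrazole ring attached through nitrogen. The methylene carbon on N11 holds H16 and an isopropyl group, and the benzene ring carries a further fluorine on the carbon beyond C10. Each shows the passage of two joined aromatic rings through one plane. In both drawings the moving bond starts from a benzene ring bearing fluorines and ends on a ring containing nitrogen. The partner ring differs at that bond: it is five-membered in compound P and six-membered in compound Q.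

Of the four atoms beside the axis of compound P, C5 bears a fluorine, C6 bears a fluorine, N8 bears a methylene carbon and C3 bears a hydrogen. Going through the plane brings C5 of compound P past C3 and C6 past N8. The twist about C1-C4 of compound P goes from about 65° before the turn to 6° in the transition state and to about 55° after the turn. Where C5 of compound P passes C3, F2···H3 closes to 2.07 Å at the transition state. Barriers count from the starting form, in gas-phase electronic energy. The computation yields a barrier of 9.8 kcal/mol for compound P. A single starting conformer stands behind each barrier. End minus start of compound P comes to 0.1 kcal/mol, and the two count as level. The potential stands in for ωB97M-V with def2-TZVPD.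

The second case sets two six-membered rings edge to edge. Around C18-C9 of compound Q, N11 bears a methylene carbon, C15 bears a chlorine, C12 bears a fluorine and C10 bears a fluorine. Going through the plane brings N11 of compound Q past C10 and C15 past C12. The angle between the two ring planes of compound Q is about 70° before the turn, 7° at the saddle and about 70° after the turn. At the transition state the dihedral angle N11-C18-C9-C12 of compound Q comes to -165°. On the edge where N11 of compound Q faces C10, the closest contact at the transition state is H16···F17 at 2.20 Å. Where C15 of compound Q passes C12, the nearest approach is Cl13···F14 at 2.65 Å. The angle N11-C18-C9 of compound Q moves from 120° through 119° at the saddle point to 120°. C18-C9 of compound Q stays at 1.48 Å throughout. The passage over the saddle point requires a 33.0 kcal/mol barrier for compound Q. One saddle point was found for each molecule, and more may exist. End minus start of compound Q comes to 0.1 kcal/mol, and the two count as level.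

The barrier of compound Q is 23.2 kcal/mol higher than that of compound P. The two rings that turn against each benzene ring carry different substituents and differ in size. These are different molecules, so a gap in barrier need not come from the axis alone.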